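Look first at what sits around the reacting atoms. The ring of `CCOc1ccc[n:6]c1` has six atoms. Its nitrogen is N6, and the ethoxy group stands on the ring with one carbon between it and N6. In `C/C=C/[CH2:3][Br:2]` the reacting carbon is C3, a methylene carbon that carries Br2 and is joined to the carbon-carbon double bond, with a methyl group at the far end of that double bond. The reaction as drawn is `CCOc1ccc[n:6]c1.C/C=C/[CH2:3][Br:2]>>C/C=C/[CH2:3][n+:6]1cccc(OCC)c1.[Br-:2]`. N6-C3 forms and C3-Br2 breaks. On the right-hand side N6 carries a formal positive charge and Br2 stands alone as bromide with a negative one.

As drawn, from left to right, this step is a Menshutkin-type alkylation of an azine at nitrogen by an alkyl halide.

From the structures, the forecaster expected a single smooth stage through one saddle. It reasoned that a neutral pair would have to bring the nitrogen in close before the carbon-bromine bond stretched much, so N6-C3 should change before C3-Br2. The forecaster argued that cation character at C3 would need substantial loss of bromide, and it concluded that the transition state should be central. The forecaster reasoned that the double bond next to C3 should ease the barrier, and it guessed a height for it.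

Now to the calculation. Unless something else is named, an energy here is an electronic energy at B3LYP-D3(BJ)/ma-def2-SVP (with p functions on hydrogen) in a conductor-like polarizable continuum model of acetonitrile, and a barrier is counted from the complex of the two partners; the geometries were optimised in that medium too. The bond orders are of Wiberg's kind, in the IAO basis and the charges are IAO charges.

Start at the reactant end and keep an eye on C3 and its two partners, N6 and Br2. Around C3, 2% into the stretch of the path in which the bonds change, the electronic energy at B3LYP-D3(BJ)/ma-def2-SVP (with p functions on hydrogen) in a conductor-like polarizable continuum model of acetonitrile stands at 3.3 kcal/mol above the complex of the two partners; N6-C3 is 2.81 Å long (bond order 0.03), C3-Br2 is 2.13 Å long (0.82).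

Where does the transition state lie? The transition state comes at 39% of the stretch of the path in which the bonds change. As for its position by bond order, the blind forecast that the transition state would be central does not hold: the two forming and breaking bonds have made 37% of their change in bond order at the transition state, on average: by that measure (under 40% early, over 60% late) it is early; where it lies on the way, in per cent of the stretch, is another measure.

How high is it? The calculation gives a barrier of 14.7 kcal/mol in electronic energy above the complex of the two partners at ωB97M-V/def2-TZVP//B3LYP-D3(BJ)/ma-def2-SVP (with p functions on hydrogen) in a conductor-like polarizable continuum model of acetonitrile. The path itself has a barrier of 8.2 kcal/mol in electronic energy above the complex of the two partners at B3LYP-D3(BJ)/ma-def2-SVP (with p functions on hydrogen) in a conductor-like polarizable continuum model of acetonitrile. The blind forecast of 19.0 kcal/mol for the barrier in electronic energy above the complex of the two partners at B3LYP-D3(BJ)/ma-def2-SVP (with p functions on hydrogen) in a conductor-like polarizable continuum model of acetonitrile was 10.8 kcal/mol too high.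

Do N6-C3 and C3-Br2 change together or one after the other? C3-Br2 reaches half of its change at 35% of the stretch of the path in which the bonds change, and N6-C3 reaches half of its change at 66% of that stretch. On the sequence, the blind forecast that N6-C3 would change before C3-Br2 along the path does not hold: along the path N6-C3 lags behind C3-Br2. The forecast that the path would run in one stage holds: the path runs in one stage.

Back to the same three atoms. At C3 again, 51% into the stretch of the path in which the bonds change, the electronic energy at B3LYP-D3(BJ)/ma-def2-SVP (with p functions on hydrogen) in a conductor-like polarizable continuum model of acetonitrile stands at 7.5 kcal/mol above the complex of the two partners; N6-C3 is 2.27 Å long (bond order 0.29), C3-Br2 is 2.71 Å long (0.28).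

From here, at 51% of that stretch the path is not yet at its end: the energy there lies 30.5 kcal/mol above the minimum at the product end of the path. The calculation arrives at a reaction energy in electronic energy between the minima at the two ends of the path at B3LYP-D3(BJ)/ma-def2-SVP (with p functions on hydrogen) in a conductor-like polarizable continuum model of acetonitrile that comes to -23.0 kcal/mol.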